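In the step `Fc1cc(F)cc([C:8]2=[CH:2][CH:7]=[CH:3][C@@H:9]2[SiH3:6])c1>>Fc1cc(F)cc([C@@:8]2([SiH3:6])[CH:2]=[CH:7][CH:3]=[CH:9]2)c1`, how far have the changing bonds come at the saddle point, and where does that place the step among its class?

C9 of the reactant `Fc1cc(F)cc([C:8]2=[CH:2][CH:7]=[CH:3][C@@H:9]2[SiH3:6])c1` carries the silyl group, Si6, and one hydrogen. C8, bonded directly to C9 in the ring, carries a phenyl ring with two fluorine atoms, each meta to the carbon that joins this phenyl ring to C8. C2, C7 and C3 each carry one hydrogen and link C8 round to C9, in the order C8, C2, C7, C3, C9. The two double bonds of the reactant are C8-C2 and C7-C3, and C2-C7 and C9-C3 are single bonds. Si6 carries three hydrogens. Neither structure bears a formal charge, and the two are isomers. C9 is drawn as a stereocentre in the reactant, and the plain product structure shows none. In the product `Fc1cc(F)cc([C:8]2([SiH3:6])[CH:2]=[CH:7][CH:3]=[CH:9]2)c1`, C8 carries the silyl group as well as the phenyl ring, and C9 carries one hydrogen. The two groups thus sit on adjacent ring carbons in the reactant and on one ring carbon in the product.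

The step drawn here, read from left to right, is a [1,5]-sigmatropic shift of a silyl group around a cyclopentadiene ring.

The bonds to silicon are the pair that the step exchanges: Si6-C9 breaks and Si6-C8 forms, so Si6 passes from C9 to C8, its neighbour in the ring. C9 changes from a ring carbon with four single bonds to a ring carbon in a double bond, and C8 makes the reverse change. The double bonds of the ring shift with it: C9-C3 rises to a double bond and C2-C7 rises to a double bond, and C8-C2 drops to a single bond and C7-C3 drops to a single bond. In the product, C2-C7 and C9-C3 are joined through C7-C3, and C8 stands with four single bonds: to Si6, to the phenyl ring, to C2 and to C9. The hydrogen on C9 stays on C9, and the phenyl ring with its two fluorine atoms stays on C8. Every change named here lies among Si6 and the carbons of the ring.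

How far a bond has come means the share that it has made of its change in Wiberg bond order between the path's two ends; energies are electronic, at B3LYP-D3(BJ)/def2-SVP, in the gas phase, counted from the minimum at the reactant end of the path. 17.2 kcal/mol up to the saddle point, +7.6 kcal/mol from end to end of the path. At the saddle point Si6-C8 measures 2.16 Å (bond order 0.41) and Si6-C9 measures 2.19 Å (bond order 0.40). At the saddle point the two forming and breaking bonds have come 54% of their way on the mean; its class, 152 steps computed alike, has a median of 51%, with eight of ten from 49% to 54%: this step lies at the upper edge of that span, within a point of its end. Of these steps the half with a reaction energy of +1.4 kcal/mol or under has its saddle points at a median of 50%, the other half at 52%: in this class the bonds have come less far at the saddle points of the steps with the lower reaction energies; this step is of the half with the higher reaction energies. Beside two other classes computed alike, from the most downhill on, each with its median reaction energy and the median of how far the bonds have come at its saddle points: 165 steps of the kind a Curtius rearrangement: -47.7 kcal/mol, 35%; 54 steps of the kind a ring closure of an alpha-diazoimine to a 1,2,3-triazole: -22.4 kcal/mol, 20%; this step's own class, 152 steps: +1.4 kcal/mol, 51%. Within 3 points of the median of this step's class: there lie eight of ten or more of its steps, and so much a next step of the class has to allow for; less far the lower that next step's reaction energy. At the more reliable ωB97M-V/def2-TZVP the median reaction energy for the Curtius rearrangement would be about -56 kcal/mol in place of -47.7 kcal/mol.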